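Before anything is claimed about this step, the drawing has to be read, and it reads `C[C:1]1([CH3:6])C[C@@H:5]1[CH3:8]>>C[C:1](C[CH:5]=[CH2:8])=[CH2:6].[H][H]`. What sits on the atoms that matter? The left side is `[CH3:8][C@H:5]1C[C:1]1(C)[CH3:6]`, a three-membered carbon ring. Ring atom C1 carries two methyl groups, and one of these, C6, holds the hydrogen H6. Ring atom C5, bonded to C1, carries one hydrogen and one methyl group, C8, which holds the hydrogen H8. The third ring atom is a methylene group with no label, bonded to both C1 and C5. On the right stand the open-chain diene `[CH2:8]=[CH:5]C[C:1](=[CH2:6])C` and dihydrogen `[H][H]`. The second methyl group on C1 stays a methyl group in the diene, and the unlabelled methylene still links C1 and C5.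

Which bonds have to change? C5-C1 breaks, and so do C8-H8 and C6-H6. H8-H6 forms. C8-C5 rises to a double bond, and C1-C6 rises to a double bond. Three bonds break and one forms. Counting H6, C6, C1, C5, C8 and H8 gives a ring of six atoms at the transition state.

What might be said from the structures alone? The forecaster reasoned that the step should be costly, because C8-H8 and C6-H6 would have to break at a saddle where the new bond between the hydrogens would repay only part. The forecaster reasoned that the opening ring and the methyl groups on C1 should lower that cost. It expected the reaction to be uphill overall, with the barrier above the product. The forecaster judged the height from that balance and settled on a figure. The forecaster reasoned that a product above the reactant in energy should give a late transition state. The forecaster expected C8-H8 to change before H8-H6. A single stage with one transition state was expected as well.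

A sceptic asks what each of these claims needs: a length, a bond order, an energy. Two conventions have to be fixed for that. In what comes next, energies are given in electronic energy at B3LYP-D3(BJ)/def2-SVP in the gas phase, unless something else is named, and a barrier is counted from the minimum at the reactant end of the path. Further, by bond order is meant the Wiberg bond order in the IAO basis, by charge the IAO charge.

What needs checking in the middle of the change is the distance between H8 and H6, and what remains of the three bonds being lost. 51% into the stretch of the path in which the bonds change, the electronic energy at B3LYP-D3(BJ)/def2-SVP in the gas phase stands at 64.6 kcal/mol above the minimum at the reactant end of the path; H8-H6 is 1.04 Å long (bond order 0.36), C8-H8 is 1.44 Å long (0.52), C5-C1 is 2.11 Å long (0.44), C6-H6 is 1.43 Å long (0.52).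

Where does the summit of the path lie? The transition state comes at 57% of the stretch of the path in which the bonds change. On placement along the path, the blind forecast that the transition state would be late holds: judged by how far the bond changes have come, the transition state is late.

How high does that summit stand? The calculation gives a barrier of 66.3 kcal/mol in electronic energy above the minimum at the reactant end of the path at B3LYP-D3(BJ)/def2-SVP in the gas phase. Beside it stands a barrier of 74.7 kcal/mol in electronic energy above the minimum at the reactant end of the path at ωB97M-V/def2-TZVP//B3LYP-D3(BJ)/def2-SVP in the gas phase. Concerning the height, the blind forecast of 62.0 kcal/mol for the barrier in electronic energy above the minimum at the reactant end of the path at B3LYP-D3(BJ)/def2-SVP in the gas phase lies 4.3 kcal/mol under the calculated value.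

At the summit itself, how do the three bonds being lost stand against one another? At the transition state, C8-H8, C5-C1 and C6-H6 are about equally far along.

The next thing to ask about is timing. Do C8-H8 and C6-H6 break one after the other, or as a pair? Along the path C8-H8 and C6-H6 change together. Where do their midpoints lie? C8-H8 is half changed at 52% of the stretch of the path in which the bonds change, and C6-H6 is half changed at 52% of that stretch. And the midpoints of the bond being made and of the ring bond? H8-H6 is half changed at 56% of that stretch, and C5-C1 is half changed at 49% of that stretch. What can be said of the sequence of C8-H8 and H8-H6? The blind forecast that C8-H8 would change before H8-H6 along the path stays open: the calculation does not settle it.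

And the shape of the path as a whole? The forecast that the path would run in one stage holds: along the path the bonds change in one stage.

The next place to look lies beyond the summit. How much remains of C8-H8, C6-H6 and C5-C1, and how close are H8 and H6? 77% into the stretch of the path in which the bonds change, the electronic energy at B3LYP-D3(BJ)/def2-SVP in the gas phase stands at 59.6 kcal/mol above the minimum at the reactant end of the path; H8-H6 is 0.79 Å long (bond order 0.82), C8-H8 is 1.81 Å long (0.11), C5-C1 is 2.18 Å long (0.12), C6-H6 is 1.79 Å long (0.12).

At 77% of that stretch the path is not yet at its end: the energy there lies 25.8 kcal/mol above the minimum at the product end of the path. The step as a whole carries a reaction energy of 33.8 kcal/mol in electronic energy between the minima at the two ends of the path at B3LYP-D3(BJ)/def2-SVP in the gas phase.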